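The groups at the reacting atoms can be read off the drawing `COC(=O)[C:6](C#N)=[N+:2]=[N-:5].CS[CH:3]=[CH2:4]>>COC(=O)[C@@:6]1(C#N)[N:2]=[N:5][CH2:4][C@@H:3]1SC`: C6 carries a methyl ester group and a cyano group, C3 carries a methylsulfanyl group and one hydrogen, and C4 is a methylene end.

The step drawn here, read from left to right, is a 1,3-dipolar cycloaddition of a diazo compound to an alkene.

What is each molecule? On the left, the diazo compound has C6 doubly bonded to N2 and N2 doubly bonded to the terminal N5, with a formal positive charge on N2 and a formal negative charge on N5. Its partner is an alkene, with sulfur on C3 of the C3-C4 double bond. On the right stands one neutral molecule, a five-membered ring of three carbons and two nitrogens. The ring runs C6, N2, N5, C4, C3 and back to C6, and its two nitrogen atoms are joined by a double bond.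

Which bonds are new, and which are gone? C6-C3 forms, and N5-C4 forms. C6-N2 drops to a single bond. C3-C4 drops to a single bond. The formal charges on N2 and N5 are gone on the product side.

What else does the drawn product show at the reacting atoms? C6 and C3 are drawn as stereocentres, each with a defined configuration.

The geometries come from B3LYP-D3(BJ)/def2-SVP and stay the same at both levels; by reaction energy is meant the difference between the separate, relaxed molecules of the two sides; the comparison is of electronic energies in the gas phase.

From B3LYP/def2-SVP to B3LYP-D3(BJ)/def2-SVP this step's reaction energy goes from -13.3 kcal/mol to -23.7 kcal/mol; the shift is -10.4 kcal/mol.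

Over 719 counted steps of this class, the median shift is -7.8 kcal/mol and eight of ten fall between -9.7 kcal/mol and -6.3 kcal/mol; this step is among those counted and lies under that span.

For a further step in this class, its reaction energy at B3LYP/def2-SVP less 7.8 kcal/mol stands for the one at B3LYP-D3(BJ)/def2-SVP; the margin is 1.9 kcal/mol, as far as that span reaches from the median; it is the shift's spread that the margin measures: how near either level comes to the true value is another matter.

This step by the rule: -13.3 kcal/mol less 7.8 kcal/mol comes to -21.1 kcal/mol, where B3LYP-D3(BJ)/def2-SVP gives -23.7 kcal/mol, 2.6 kcal/mol away, outside the margin.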